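The step as drawn is `O=[C:7]1[CH2:3][CH2:8][C@H:6]1F>>O=[C:7]=[CH:6]F.[CH2:3]=[CH2:8]`. Fluorine and hydrogen sit on C6, next to the carbonyl carbon C7, and C3 and C8 are methylene groups.

As drawn, from left to right, this step is a [2+2] cycloreversion of a cyclobutanone to a ketene and an alkene.

What stands on each side? The reactant `O=C1CC[C@H]1F` is one molecule, built on a four-membered carbon ring. The product side holds two molecules: the ketene `O=[C:7]=[CH:6]F`, which contains C6 and C7, and ethene `[CH2:3]=[CH2:8]`, which contains C3 and C8.

Which bonds are gone? Two bonds break, C6-C8 and C3-C7, and these are the two links between the ketene's atoms and the ethene's atoms.

Which bonds are new? C6-C7 rises to a double bond, and C8-C3 rises to a double bond. Each of these pairs of atoms is already joined by a single bond in the reactant.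

What becomes of the fluorine-bearing carbon? C6 is drawn as a stereocentre in the reactant. In the ketene, C6 is a doubly bonded carbon, and C7 carries two double bonds, one to C6 and one to oxygen.

The class is one in which one molecule becomes two; everything here is at B3LYP-D3(BJ)/def2-SVP in the gas phase, the geometries and harmonic frequencies too; each reaction energy is the difference between the separate, relaxed molecules of the two sides: what the product side has, less what the reactant side has. The electronic reaction energy of this step, 43.5 kcal/mol, becomes 38.7 kcal/mol with zero-point energy: the correction amounts to -4.8 kcal/mol. Splitting one molecule into two turns some vibrations into free motion; each vibration holds zero-point energy even at absolute zero, and the product side carries less of that energy. Whatever the class, over 8,144 computed steps in which one molecule becomes two, the largest with 24 non-hydrogen atoms, the corrections have their median at -3.8 kcal/mol; -5.0 kcal/mol to -2.4 kcal/mol holds four in five; for a step whose class is not counted, that gives: electronic reaction energy less 3.8 kcal/mol, margin 1.4 kcal/mol. Set apart as this class, 53 counted steps show a median correction of -4.6 kcal/mol, with -5.0 kcal/mol to -4.4 kcal/mol for four in five; this step lies inside that range. The finer rule puts the reaction energy with zero-point energy of a further step of the class at its electronic reaction energy less 4.6 kcal/mol, margin 0.4 kcal/mol, as far as that range reaches from the median; neither margin says how accurate a reaction energy is at this level: each measures the spread of the correction. For this step the count of molecules alone leads to 39.7 kcal/mol, the calculation to 38.7 kcal/mol: a gap of 1.0 kcal/mol, inside the count's margin of 1.4 kcal/mol. With the class known, 43.5 kcal/mol less 4.6 kcal/mol comes to 38.9 kcal/mol, which leaves 0.2 kcal/mol to the computed 38.7 kcal/mol, inside the class's margin of 0.4 kcal/mol; on this step the class's rule is the closer of the two.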